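I start with the drawings. Two five-membered rings with one oxygen, `CC[c:2]1[cH:6][cH:7][cH:4]o1` and `CO[c:2]1[cH:6][cH:7][cH:4]o1`, each meet `[CH2:3]=[CH:9][N+](=O)[O-]`. C2 carries an ethyl group in one member and a methoxy group in the other. Nothing else differs. C2-C9 forms and C4-C3 forms. The changed group therefore stands directly on an atom that gains a bond. C9 carries the nitro group, and C3 is the bare methylene end. The reacting atoms close a ring of six atoms, exo in both members.

What would the group do? The forecaster expected the nitro group to pull electron density out of the alkene. It reasoned that the ring would supply the electrons. The forecaster judged an ethyl group to be a weak donor. It expected a methoxy group to be a much stronger one. The forecaster pictured the oxygen lone pair feeding the ring and piling density onto C4. It reasoned that C4 would then meet C3 with a better match. The forecaster concluded that the methoxy member would have the clearly lower barrier. The forecaster guessed a size for the gap too.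

Energies are given in electronic energy at ωB97M-V/def2-TZVP//B3LYP-D3(BJ)/def2-SVP in the gas phase, unless something else is named, and a barrier is counted from the separated molecules. The blind forecast that the methoxy member would have the lower barrier holds: the barrier in electronic energy above the separated molecules at ωB97M-V/def2-TZVP//B3LYP-D3(BJ)/def2-SVP in the gas phase for the ethyl member, 14.6 kcal/mol, is higher than that for the methoxy member, 11.3 kcal/mol. Concerning the size of the gap, the blind forecast of 4.0 kcal/mol for the gap by which the methoxy member would lie below the other, both barriers taken in electronic energy above the separated molecules at ωB97M-V/def2-TZVP//B3LYP-D3(BJ)/def2-SVP in the gas phase, came out 0.7 kcal/mol too large, which counts as a hit. From one member to the other, the barrier in electronic energy above the separated molecules at ωB97M-V/def2-TZVP//B3LYP-D3(BJ)/def2-SVP in the gas phase of the methoxy member lies 3.3 kcal/mol below that of the ethyl member.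

Now I look inside each transition state. The charges are IAO charges and the bond orders are of Wiberg's kind, in the IAO basis, at B3LYP-D3(BJ)/def2-SVP. The group sits on C2. I ask about C2-C9. The share of its change in bond order that C2-C9 has made at the transition state of the ethyl member, 20%, is larger than that at the transition state of the methoxy member, 12%.

Now the other new bond, C4-C3. C4-C3 has made 62% of its change in bond order at the transition state of the ethyl member. C4-C3 has made 57% of its change in bond order at the transition state of the methoxy member.

I set the two new bonds against each other within each member. At the transition state of the ethyl member, C2-C9 is less advanced than C4-C3. C4-C3 is further along than C2-C9 at the transition state of the methoxy member.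

Next I check the atom that holds the group. The charge on C2 at the transition state of the methoxy member, 0.44 e, is more positive than that at the transition state of the ethyl member, 0.26 e. I move to the methylene end. The charge on C3 at the transition state of the ethyl member, -0.26 e, and that at the transition state of the methoxy member, -0.25 e, are about the same.

Where does each member stand on its path? The transition state of the ethyl member is central, and the transition state of the methoxy member is early.

Where does the step end? The reaction energy in electronic energy between the separate, relaxed molecules of the two sides at ωB97M-V/def2-TZVP//B3LYP-D3(BJ)/def2-SVP in the gas phase for the ethyl member, -17.6 kcal/mol, and that for the methoxy member, -18.6 kcal/mol, are about the same.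

Back to the barriers, one final time: the barrier in electronic energy above the separated molecules at B3LYP-D3(BJ)/def2-SVP in the gas phase for the ethyl member, 8.1 kcal/mol, is higher than that for the methoxy member, 4.4 kcal/mol.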